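`c1cc(C2CC2)c[n:8]c1.C[C:3](=[O:9])[O:1][OH:6]`

The bonds to be made and broken, N8-O6 and H6-O9 on one side, O6-H6 and O6-O1 on the other, stand in `c1cc(C2CC2)c[n:8]c1.C[C:3](=[O:9])[O:1][OH:6]>>c1cc(C2CC2)c[n+:8]([O-:6])c1.C[C:3]([OH:9])=[O:1]`.

As drawn, from left to right, this step is an oxidation of a pyridine at nitrogen to its N-oxide by a peracid.

What are the two molecules? `c1c[n:8]cc(C2CC2)c1` is a six-membered ring with N8 as its one nitrogen. N8 bears no hydrogen, and a cyclopropyl group stands on a ring carbon separated from N8 by one ring carbon. `C[C:3](=[O:9])[O:1][OH:6]` is the peracid: C3 carries a methyl group, a double bond to O9 and a single bond to O1, and the chain runs on from O1 through O6 to H6.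

What happens to O6? It passes from O1 to N8: N8-O6 forms and O6-O1 breaks. In `[O-:6][n+:8]1cccc(C2CC2)c1`, N8 has a formal positive charge and O6 a formal negative charge.

Where does H6 go? It passes from O6 to O9: O6-H6 breaks and H6-O9 forms. C3-O9 drops to a single bond and O1-C3 rises to a double bond, and the peracid has become the carboxylic acid `C[C:3](=[O:1])[OH:9]`, with the former H6 on O9.

A barrier is counted from the separated molecules; the level is B3LYP-D3(BJ)/def2-SVP throughout, and the kind of energy is electronic; the geometries are those optimised in the gas phase, and a solvent model enters by single-point energies on them.

This step's barrier is 11.5 kcal/mol in the gas phase and 9.5 kcal/mol in a conductor-like polarizable continuum model of toluene, and the shift is -2.0 kcal/mol.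

With 57 steps of this class counted, the shift of the barrier has -2.4 kcal/mol as its median and -2.8 kcal/mol to -1.7 kcal/mol as the span of eight in ten; this step belongs to those counted and lies within that span.

Turning to a further step of this class, the barrier in the gas phase less 2.4 kcal/mol serves as the estimate of the one in the conductor-like model of toluene, in most cases within 0.7 kcal/mol (so far does the span reach from its median); what the margin covers is the shift's spread among the counted steps, not a model's error.

This step's barrier by the rule is 11.5 kcal/mol less 2.4 kcal/mol, which is 9.1 kcal/mol, while the conductor-like model of toluene gives 9.5 kcal/mol, and that leaves 0.4 kcal/mol, inside the margin; the barrier in the gas phase, left as it is, lies 2.0 kcal/mol from the value computed in the conductor-like model of toluene.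

How often such an estimate holds was counted on some computed cases of the class; for further cases it may hold less often.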